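At the reactant end of the path, before any bond has started to change, all the atoms still sit in one bridged molecule, `CN(C)C(=O)[C:10]1=[CH:6][C@H:2]2[O:4][C:11](=O)[C@:3]1(Cl)[CH:9]=[CH:8]2`. The whole step, with labels on the reacting atoms, is `CN(C)C(=O)[C:10]1=[CH:6][C@H:2]2[O:4][C:11](=O)[C@:3]1(Cl)[CH:9]=[CH:8]2>>O=[C:11]=[O:4].CN(C)C(=O)[c:10]1[c:3](Cl)[cH:9][cH:8][cH:2][cH:6]1`. The step drawn here, read from left to right, is a retro-Diels-Alder loss of carbon dioxide from the bicyclic adduct of a 2-pyrone and an alkyne.

Reading a frame like this, I start with the two bridgehead carbons, C2 and C3. Three bridges of two atoms each run between them. One bridge is C6 and C10, joined by a double bond. A second is C8 and C9, also joined by a double bond. The third is the ester bridge: O4 is the ring oxygen, attached to C2, and C11 is a carbonyl carbon, attached to C3, with its own doubly bonded oxygen. Going round the two carbon bridges gives a six-membered ring of carbon atoms: C2, C6, C10, C3, C9, C8.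

Now the groups. C2 carries one hydrogen, beside O4, C6 and C8. C3 carries no hydrogen: it holds a chlorine, beside C9, C10 and C11. Next to C3, C10 carries the dimethylamide group, attached through that group's carbonyl carbon. C6, C8 and C9 each carry one hydrogen.

Two bonds break in this step, C3-C11 and C2-O4, and each joins a bridgehead to the ester bridge. No new bond joins atoms that were apart in the reactant. With those two bonds cut, the ester bridge leaves as `O=[C:11]=[O:4]`: O4-C11 rises to a double bond, and C11 keeps the oxygen that it already carried. What stays behind is the six-membered carbon ring, which ends as a benzene ring. C3-C9, C3-C10, C8-C2 and C2-C6 each gain double-bond character, and C10-C6 and C9-C8, drawn double in the reactant, become ring bonds of that benzene ring. The chlorine stays on C3 and the dimethylamide group stays on C10, so these two groups end on neighbouring ring carbons of the benzamide `CN(C)C(=O)[c:10]1[c:3](Cl)[cH:9][cH:8][cH:2][cH:6]1`. C2 ends as a ring carbon with its one hydrogen, as do C6, C8 and C9.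

How far a bond has come means the share that it has made of its change in Wiberg bond order between the path's two ends; energies are electronic, at B3LYP-D3(BJ)/def2-SVP, in the gas phase, counted from the minimum at the reactant end of the path. 13.6 kcal/mol up to the saddle point, -59.8 kcal/mol from end to end of the path. The saddle point in numbers: C3-C11 1.83 Å (bond order 0.57) and C2-O4 1.87 Å (bond order 0.48). At the saddle point the two breaking bonds have come 40% of their way on the mean; its class, 372 steps computed alike, has a median of 39%, with eight of ten from 36% to 41%: this step lies at the upper edge of that span, within a point of its end. These steps split at their median reaction energy, -53.4 kcal/mol: the more downhill half has its saddle points at a median of 39%, the other half at 39%: within a point of each other: in this class the two halves do not part; this step is of the more downhill half. The 167 classes computed alike, cut in three by their median reaction energies: in the most downhill third (-107.9 kcal/mol to -35.0 kcal/mol) the classes' saddle points lie at a median of 26%, in the middle third at 39%, in the third at the uphill end (-7.8 kcal/mol to +38.4 kcal/mol) at 51%; this step's class, at -53.4 kcal/mol, is of the first third; for related steps textbooks know this direction, the more downhill the earlier the saddle point, as the Hammond postulate. Of every 100 steps of this step's class 0 have the bond in C3-C11's place further along at the saddle point, 83 the one in C2-O4's place, and in 17 the two are level or no call can be made; for this step no call can be made. On a next step of this step's class allow for 3 points to either side of the class's median: eight of ten or more of its steps lie within that.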